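`C[CH:6]=[N+:7]=[N-:3].c1coc([C:9]#[CH:2])n1>>C[C@H:6]1[N:7]=[N:3][C:9](c2ncco2)=[CH:2]1`

`COC(=O)[CH:6]=[N+:7]=[N-:3].c1coc([C:9]#[CH:2])n1>>COC(=O)[C@H:6]1[N:7]=[N:3][C:9](c2ncco2)=[CH:2]1`

Each of the two reactions drawn here, read from left to right, is a 1,3-dipolar cycloaddition of a diazo compound to an alkyne.

The single change between the two reactions is the group on C6: the methyl member carries a methyl group there, and the methoxycarbonyl member carries a methoxycarbonyl group, an ester whose carbonyl carbon is bonded directly to C6. That group stands on an atom that gains a bond. The diazo partner in the methyl member is diazoethane, and in the methoxycarbonyl member it is methyl diazoacetate. In each, C6 also bears one hydrogen and is doubly bonded to N7, which carries the formal positive charge, while the terminal N3 carries the formal negative charge. The alkyne partner is the same in both members: an oxazole ring whose carbon between oxygen and nitrogen bears an ethynyl group, with C9 attached to the ring and C2 the terminal carbon carrying hydrogen. Two bonds form in both members: C6-C2 and N3-C9. C6-N7 drops to a single bond, C2-C9 is a triple bond in the alkyne and a double bond in the product, and no bond is drawn as breaking. Each product is a five-membered ring of C6, N7, N3, C9 and C2, with a double bond between N7 and N3 and another between C9 and C2. C9 bears the oxazole ring, and C6, a saturated ring carbon, holds its hydrogen and the varied group.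

The two barriers have one kind of zero: the separated molecules; a gap is called only where it is larger than 1.0 kcal/mol; both kinds of energy rest on the geometries computed at B3LYP-D3(BJ)/def2-SVP, and the harmonic frequencies are computed there too; the level B3LYP-D3(BJ)/def2-SVP and the gas phase hold for every barrier here; a free energy here means 298.15 K and an ideal gas at 1 atm for every molecule; the free energy, unlike the electronic energy, counts that two separate molecules give up free motion to reach one saddle point.

In electronic energy the barrier is 8.3 kcal/mol for the methyl member and 13.9 kcal/mol for the methoxycarbonyl member: the two lie 5.6 kcal/mol apart, and the methyl member has the lower barrier.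

In free energy the calculation gives 21.2 kcal/mol for the methyl member and 26.0 kcal/mol for the methoxycarbonyl member: the methyl member has the lower one, by 4.8 kcal/mol.

Between electronic energy and free energy the two barriers move by +12.9 kcal/mol (the methyl member) and +12.1 kcal/mol (the methoxycarbonyl member); the gap between the two, counted as the methoxycarbonyl member's barrier less the methyl member's, changes from +5.6 kcal/mol to +4.8 kcal/mol, by 0.8 kcal/mol.

Among 327 counted pairs that 313 reactions of the class form, barriers move by 12.8 kcal/mol in the median, gaps by 0.6 kcal/mol, each taken without its sign; in eight of ten pairs the gap moves by 1.1 kcal/mol at most; of the 226 pairs whose gap is called in electronic energy, the order is kept in free energy by 196, turned round by none and too close to call for 30; this pair is among those counted.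

When a further pair of the class is taken up, what the gap is in electronic energy serves as the estimate in free energy, and 1.1 kcal/mol is what eight of ten keep within; the barriers themselves move at least twice as far: 12.8 kcal/mol in the median against 0.6 kcal/mol; the 1.1 kcal/mol comes from the spread of the gaps' moves and holds nothing of the error of the harmonic treatment.

This pair's gap moves by 0.8 kcal/mol, within the 1.1 kcal/mol that eight of ten keep; and the order stands: the lower barrier is the methyl member's in electronic energy and in free energy.

How often such an estimate holds was counted on some computed cases of the class; for further cases it may hold less often.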